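Student: What happens, bond by bond, when these two molecules meet, and how high is the climb?

Tutor: Let us take it slowly and read the drawing ahead of any number: `F[C:9](=[CH2:8])[CH:6]=[O:5].CCS[CH:7]=[CH2:4]>>CCS[C@H:7]1[O:5][CH:6]=[C:9](F)[CH2:8][CH2:4]1`. In the first partner, fluorine sits on C9. C9 carries the methylene end C8 through a double bond and is joined to C6, and C6 holds the doubly bonded oxygen O5. In the second partner, the ethylthio group sits on C7, and C4 is the methylene end of that double bond. Two bonds form, C8-C4 and O5-C7. The ring in the drawn product holds six atoms: C7, O5, C6, C9, C8 and C4. C6-O5, C8-C9 and C4-C7 each drop to a single bond, and C9-C6 rises to a double bond.

As drawn, from left to right, this step is a hetero-Diels-Alder reaction of a heterodiene with an alkene.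

Now think ahead from the structures alone, as a forecaster did. The forecaster reasoned that sulfur on C7 would push electron density onto C4 and that C8 would be the most electrophilic atom. C8-C4 was therefore expected to form first. O5-C7 should close later because carbonyl oxygen should be a weaker nucleophile. The forecaster judged that the path would run in one stage. A stabilising polar interaction should keep the system on a continuous slope, with no intermediate. The transition state should lie early, with one bond partly formed and the other barely begun. The forecaster guessed a number for the barrier too.

Now we can go along the path. A word on the conventions comes in handy here: energies are given in electronic energy at B3LYP-D3(BJ)/def2-SVP in the gas phase and a barrier is counted from the complex of the two partners, unless something else is named. Also, the bond orders are of Wiberg's kind, in the IAO basis.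

Keep your eye on C8-C4 and O5-C7. 2% of the way along the stretch of the path in which the bonds change, the electronic energy at B3LYP-D3(BJ)/def2-SVP in the gas phase lies 8.0 kcal/mol above the complex of the two partners; C8-C4 measures 2.54 Å (bond order 0.08), O5-C7 measures 2.75 Å (0.03).

Where does the transition state lie? The transition state lies at 35% of the stretch of the path in which the bonds change. The blind forecast that the transition state would be early holds: the two forming bonds have made 35% of their change in bond order at the transition state, on average: by that measure (under 40% early, over 60% late) it is early; where it lies on the way, in per cent of the stretch, is another measure.

How high is the barrier? The calculation finds a barrier of 24.8 kcal/mol at ωB97M-V/def2-TZVP//B3LYP-D3(BJ)/def2-SVP in the gas phase, in electronic energy, above the complex of the two partners. The path itself has a barrier of 18.3 kcal/mol at B3LYP-D3(BJ)/def2-SVP in the gas phase, in electronic energy, above the complex of the two partners. The blind forecast of 14.0 kcal/mol for the barrier in electronic energy above the complex of the two partners at B3LYP-D3(BJ)/def2-SVP in the gas phase lies 4.3 kcal/mol under the calculated value.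

Do C8-C4 and O5-C7 change together or one after the other? The blind forecast that C8-C4 would change before O5-C7 along the path holds: along the path C8-C4 changes before O5-C7. In the calculation, C8-C4 is half changed at 33% of the stretch of the path in which the bonds change, and O5-C7 is half changed at 68% of that stretch.

On the count of stages: the blind forecast that the path would run in one stage holds: the path runs in one stage.

Now turn to C8-C4 and O5-C7 once more. 99% of the way along the stretch of the path in which the bonds change, the electronic energy at B3LYP-D3(BJ)/def2-SVP in the gas phase lies 10.8 kcal/mol below the complex of the two partners; C8-C4 measures 1.54 Å (bond order 0.99), O5-C7 measures 1.54 Å (0.86). The path goes on beyond the point at 99% of that stretch: the energy there is still 14.0 kcal/mol above the minimum at the product end of the path. The step comes out with a -24.8 kcal/mol reaction energy at B3LYP-D3(BJ)/def2-SVP in the gas phase, in electronic energy, between the minima at the two ends of the path. The transition state computed for this step is the exo one.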